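In `[CH:9]#[N+:4][NH-:7].C[C@H](C(F)(F)F)[CH:6]=[O:8]>>C[C@H](C(F)(F)F)[C@@H:6]1[NH:7][N:4]=[CH:9][O:8]1`, the bonds to be made are C9-O8 and N7-C6, and the bonds that give up order are C9-N4, a triple bond as drawn that ends as a double bond, and O8-C6, which drops to a single bond.

The step drawn here, read from left to right, is a 1,3-dipolar cycloaddition of a nitrile imine to a carbonyl group.

What are the two molecules? One is `[CH:9]#[N+:4][NH-:7]`, a chain of three heavy atoms: C9, N4 and N7. C9 carries one hydrogen and is triply bonded to N4, which bears the formal positive charge. N7 is singly bonded to N4 and carries one hydrogen and the formal negative charge.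

The other is `C[C@@H]([CH:6]=[O:8])C(F)(F)F`, an aldehyde. C6 carries one hydrogen and a double bond to O8. Its remaining bond goes to a stereocentre, a carbon that bears a methyl group, a trifluoromethyl group and a hydrogen.

Which atom finds which partner? The two ends of the chain take the two atoms of the carbonyl group: N7 bonds to C6, and C9 bonds to O8. Two bonds form, and none breaks as drawn. N4 stands between the two ends and gains no new partner.

What is new in the product, `C[C@@H]([C@@H:6]1[NH:7][N:4]=[CH:9][O:8]1)C(F)(F)F`? A ring of five atoms, closed by C9-O8 and N7-C6. C6 now bears O8, N7, its hydrogen and the side chain, and it is a new stereocentre as drawn. C9 bears its hydrogen, O8 and a double bond to N4. N7 keeps its hydrogen, and the drawn product carries no formal charges.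

Barriers from the separated molecules, in electronic energy, in the gas phase, on geometries optimised at B3LYP-D3(BJ)/def2-SVP. Between M06-2X/def2-TZVP and ωB97M-V/def2-TZVP this step's barrier moves by -1.3 kcal/mol: from 6.3 kcal/mol to 5.0 kcal/mol. That move has a median of -2.0 kcal/mol in its class (39 steps computed alike) and runs from -3.3 kcal/mol to -1.5 kcal/mol in eight of ten: this step lies over the upper end of that span. For a next step of this class computed alike: add the class's median to the barrier at M06-2X/def2-TZVP and allow for 1.3 kcal/mol: in eight of ten or more of these steps the sum lay that near the barrier at ωB97M-V/def2-TZVP. This step's own sum, 4.3 kcal/mol, misses its barrier at ωB97M-V/def2-TZVP by 0.7 kcal/mol: within the allowance; that allowance is the span's longer side: a step can lie beyond the nearer end of the span and within the allowance; without the median added the miss is 1.3 kcal/mol; this step is one of the 39 steps counted.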